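`CN[C:5]1([OH:7])C[CH2:6]1.[NH:8]=[CH2:9]`

Notes on this one, straight off the drawing: C5 carries a hydroxyl group and a methylamino group, and its ring neighbour C6 is a plain methylene: `CN[C:5]1([OH:7])C[CH2:6]1.[NH:8]=[CH2:9]>>CN[C:5](C[CH2:6][CH2:9][NH2:8])=[O:7]`. A carbon-carbon bond forms, a hydrogen-nitrogen bond forms, a carbon-carbon bond breaks, a hydrogen-oxygen bond breaks, a carbon-oxygen single bond becomes a double bond and a carbon-nitrogen double bond becomes a single bond: this step and the other members of its class, steps that start from two molecules, taken from a public data set and computed anew, share this pattern of bonds. For the class it counts which bonds change and which of them share an atom, nothing else in the molecules; no member has more than 10 non-hydrogen atoms.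

The ring partner, `CN[C:5]1([OH:7])C[CH2:6]1`, is a cyclopropane: three carbons, namely C5, C6 and one unlabelled methylene. C5 is the ring carbon with both heteroatoms on it, the hydroxyl oxygen O7 and the nitrogen of the methylamino group. H7 is the hydroxyl hydrogen on O7. C6 bears two hydrogens and has no substituent. The other molecule, `[CH2:9]=[NH:8]`, is an imine with nothing on it but hydrogens: C9 is a methylene end with two, N8 has one, and a double bond joins them. Now the changes, carbon skeleton to start with. C6-C5 breaks and the three-membered ring opens. C9-C6 forms, which ties the methylene end of the imine to C6. At the hydroxyl group, O7-H7 breaks, and N8-H7 forms on the imine nitrogen. C5-O7 rises to a double bond, and C9-N8 drops to a single bond. At the saddle point the reacting atoms form a ring of six: C5, C6, C9, N8, H7 and O7. New in the product, `CN[C:5](=[O:7])C[CH2:6][CH2:9][NH2:8]`, are an amide at C5 and a primary amine at N8, with C6 and C9 as neighbouring methylenes in an open carbon chain.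

Measured from the separated molecules, the two barriers share one level, B3LYP-D3(BJ)/def2-SVP, which also gave geometries and harmonic frequencies; each gas counts as ideal, 1 atm, 298.15 K; in this class two molecules meet at the saddle point. A Gibbs free energy of activation adds to the electronic barrier the changes in zero-point energy, thermal enthalpy and, times minus the temperature, entropy. This step has an electronic barrier of 14.2 kcal/mol; in free energy it stands at 25.4 kcal/mol: a correction of +11.2 kcal/mol. +12.4 kcal/mol is the entropy term by itself: where two molecules moved and turned freely, one unit does so at the saddle point, and the rest has become vibration. Over 129 counted steps of the class: a median correction of +11.1 kcal/mol, +9.9 kcal/mol to +12.4 kcal/mol for four in five; this step's correction lies inside that range. To estimate a further step of this class, add 11.1 kcal/mol to its electronic barrier and expect to be within 1.3 kcal/mol, as for at least four in five counted steps. The rule's answer for this step is 25.3 kcal/mol, the calculated barrier 25.4 kcal/mol; they part by 0.1 kcal/mol: inside the margin. This step's electronic barrier is better taken from ωB97M-V/def2-TZVP, which on the same geometries gives 24.4 kcal/mol.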